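`C[C:7](=O)[O:8]/[CH:6]=[C:2](/CC#N)[C:1](C)=[O:4]>>C[C:7](=O)[O:4]/[C:1](C)=[C:2](/CC#N)[CH:6]=[O:8]`

`C[C:7](=O)[O:8]/[CH:6]=[C:2](/C1OCCO1)[C:1](C)=[O:4]>>C[C:7](=O)[O:4]/[C:1](C)=[C:2](/C1OCCO1)[CH:6]=[O:8]`

The pair shown is made of two reactions of a single class: from left to right as drawn, a 1,5-shift of an acyl group between the two oxygens of an enol ester of a 1,3-dicarbonyl compound each time.

The cyanomethyl member and the 1,3-dioxolan-2-yl member share one reacting frame: the acetyl carbon C7, the oxygens O4 and O8, and the carbon chain C1, C2, C6, with a methyl group on C1 and a hydrogen on C6. On the left-hand side of each reaction stands an enol ester whose acetyl group is bonded to O8, with C6 as its enol carbon and C1 as a ketone carbon bearing O4. On the right-hand side stands an isomeric enol ester: the acetyl group is bonded to O4, C1 is now the enol carbon, and C6 is an aldehyde carbon bearing O8. The new bond is O4-C7, and O8-C7 is lost. C1-C2 and C6-O8 each rise to a double bond; O4-C1 and C2-C6 each drop to a single bond. The one group that is changed is the substituent on C2: a cyanomethyl group in the cyanomethyl member, a 1,3-dioxolan-2-yl group in the 1,3-dioxolan-2-yl member. On both sides of each reaction it stands on C2, an atom whose bonds to C1 and C6 change, two bonds away from O4 and from O8.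

A difference of 1.0 kcal/mol or less is too close to call; above that, the lower reaction energy is the more negative or less positive one; a reaction energy is, for both members, the difference between the reactant and the product, each at its lowest located minimum, left-hand side subtracted from right-hand side; the four numbers rest on the structures optimised in the gas phase; the four reaction energies are electronic energies, computed at B3LYP-D3(BJ)/def2-SVP.

In the gas phase the reaction energy of the cyanomethyl member is 3.8 kcal/mol and that of the 1,3-dioxolan-2-yl member 2.2 kcal/mol; the difference comes to 1.6 kcal/mol, and the lower value belongs to the 1,3-dioxolan-2-yl member.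

In a conductor-like polarizable continuum model of toluene, 3.7 kcal/mol is computed as the reaction energy of the cyanomethyl member, 2.2 kcal/mol as that of the 1,3-dioxolan-2-yl member; the difference comes to 1.5 kcal/mol, and the lower value belongs to the 1,3-dioxolan-2-yl member.

Subtracting the cyanomethyl member's reaction energy from the 1,3-dioxolan-2-yl member's gives the energy of a formal exchange: the 1,3-dioxolan-2-yl member's reaction forwards, the cyanomethyl member's backwards.

The step from the gas phase to the conductor-like model of toluene changes the reaction energy of the cyanomethyl member by -0.1 kcal/mol and that of the 1,3-dioxolan-2-yl member by 0.0 kcal/mol; that takes the difference from -1.6 kcal/mol to -1.5 kcal/mol: a change of 0.1 kcal/mol.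

In this class, where 292 pairs of 222 reactions are counted, a reaction energy shifts by 0.1 kcal/mol in the median, a difference by 0.2 kcal/mol (sizes only); eight in ten differences change by 0.4 kcal/mol at most; a lower member is named in the gas phase in 76 pairs; in the conductor-like model of toluene that member stays lower in 63, gives way in none, and the call is too close in 13; this pair was itself counted.

Given a further pair from this class, the difference in the gas phase is kept as the estimate in the conductor-like model of toluene, with 0.4 kcal/mol either way covering eight cases out of ten; of the 76 ranked pairs the ranking survives in 63; here the difference is no steadier than a single reaction energy, whose median shift is 0.1 kcal/mol against 0.2 kcal/mol; what is measured is the change of medium, not the error of the continuum model.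

Carried over unchanged, this pair's difference would be off by 0.1 kcal/mol, within the 0.4 kcal/mol allowed; in the gas phase as in the conductor-like model of toluene, the lower reaction energy belongs to the 1,3-dioxolan-2-yl member.

How often such an estimate holds was counted on some computed cases of the class; for further cases it may hold less often.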